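Which bonds have to be made and broken in `CS(=O)(=O)[N:7]=[N+:8]=[N-:5].Fc1ccc([C:9]#[CH:4])cc1>>CS(=O)(=O)[n:7]1[n:8][n:5][cH:4][c:9]1-c1ccc(F)cc1`? As drawn, from left to right, this step is a 1,3-dipolar cycloaddition of an azide to an alkyne.

Two bonds have to be made, N7-C9 and N5-C4, and no bond breaks as drawn. C9-C4 is the triple bond of the alkyne in the reactant and a bond of the new ring in the product.

What are the two molecules? The azide `CS(=O)(=O)[N:7]=[N+:8]=[N-:5]` is methanesulfonyl azide: a sulfur atom carrying a methyl group and two oxygens, bonded to a chain of three nitrogens. N7 is the nitrogen on sulfur, N8 the central nitrogen with the formal positive charge, and N5 the end nitrogen with the formal negative charge. The alkyne `C#Cc1ccc(F)cc1` has a terminal triple bond on a benzene ring, with fluorine on the ring atom opposite.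

What sits at each reacting atom? N7 carries the methanesulfonyl group, and N5 carries nothing beyond its bond to N8. C9 carries the fluorophenyl ring, and C4 carries the hydrogen of the alkyne. The pairing as drawn joins the nitrogen with the methanesulfonyl group to the carbon with the fluorophenyl ring, and the end nitrogen to the carbon with the hydrogen. N8 stands between N7 and N5 and takes no new bond.

What is new in the product? The product `CS(=O)(=O)[n:7]1[n:8][n:5][cH:4][c:9]1-c1ccc(F)cc1` has a five-membered ring of three nitrogens and two carbons, a triazole, closed by the two new bonds. The methanesulfonyl group and the fluorophenyl ring now stand on neighbouring ring atoms, N7 and C9, and C4 keeps its hydrogen.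

Barriers from the separated molecules, in electronic energy, in the gas phase, on geometries optimised at B3LYP-D3(BJ)/def2-SVP. From B3LYP/def2-SVP to B3LYP-D3(BJ)/def2-SVP this step's barrier goes from 20.7 kcal/mol to 12.3 kcal/mol: by -8.4 kcal/mol. The 134 steps of its class computed alike show -6.6 kcal/mol in the median for that change, eight of ten between -8.1 kcal/mol and -5.3 kcal/mol: this step lies under the lower end of that span. In eight of ten or more of these steps the class's median, added to the barrier at B3LYP/def2-SVP, gave the barrier at B3LYP-D3(BJ)/def2-SVP to within 1.5 kcal/mol: on a next step of the class computed alike allow for that much. On this step itself 20.7 kcal/mol with the median added gives 14.1 kcal/mol, 1.8 kcal/mol from the 12.3 kcal/mol at B3LYP-D3(BJ)/def2-SVP: outside that allowance; taken as it is, the barrier at B3LYP/def2-SVP misses that at B3LYP-D3(BJ)/def2-SVP by 8.4 kcal/mol; this step is itself among the 134 steps counted.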